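`C[C:8](C)=[N+:6]=[N-:3].C[C:1](C)=[S:7]`

Two methyl groups sit on C8 and two on C1, and neither carbon bears a hydrogen: `C[C:8](C)=[N+:6]=[N-:3].C[C:1](C)=[S:7]>>C[C:8]1(C)[N:6]=[N:3][C:1](C)(C)[S:7]1`

The step drawn here, read from left to right, is a 1,3-dipolar cycloaddition of a diazo compound to a thiocarbonyl group.

What are the molecules on each side? On the left stands the diazo compound `C[C:8](C)=[N+:6]=[N-:3]`, a chain of C8, N6 and N3 with a positive formal charge on N6 and a negative one on N3. Beside it stands the thiocarbonyl compound `C[C:1](C)=[S:7]`, with a double bond between C1 and S7. On the right stands a single molecule, `CC1(C)N=NC(C)(C)S1`, a ring of five atoms with no formal charge.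

Which bonds are new? Two bonds form. C8-S7 forms between the diazo carbon and the sulfur, and N3-C1 forms between the end nitrogen and the thiocarbonyl carbon.

Which bonds are gone? No bond breaks outright. C8-N6 drops to a single bond, and S7-C1 drops to a single bond.

All energies are electronic energies in the gas phase; reaction energies are differences between the separate, relaxed molecules of the two sides; the geometries come from B3LYP-D3(BJ)/def2-SVP and stay the same at both levels.

The reaction energy of this step is -25.4 kcal/mol at B3LYP/def2-SVP, -33.9 kcal/mol at B3LYP-D3(BJ)/def2-SVP; that is a shift of -8.5 kcal/mol.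

Within the class, over 71 counted steps, the same change of level shifts the reaction energy by -8.1 kcal/mol in the median, by -9.5 kcal/mol to -6.2 kcal/mol in eight of ten; this step is among those counted and lies inside that span.

With a further step of this class in hand, take 8.1 kcal/mol off its reaction energy at B3LYP/def2-SVP to estimate the one at B3LYP-D3(BJ)/def2-SVP, give or take 1.9 kcal/mol, as far as that span reaches from the median; that margin is on the change of level alone.

Applied to this step, the rule turns -25.4 kcal/mol into -33.5 kcal/mol (less 8.1 kcal/mol), where B3LYP-D3(BJ)/def2-SVP gives -33.9 kcal/mol; 0.4 kcal/mol apart, inside the margin.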